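Which bonds have to be made and broken, atom by atom, in `CC(=O)[N-:6][N+:9](C)=[CH2:5].CC(=O)N[CH:7]=[CH2:1]>>CC(=O)N[C@H:7]1[CH2:5][N:9](C)[N:6](C(C)=O)[CH2:1]1`, and how high is the barrier of this step?

The step drawn here, read from left to right, is a 1,3-dipolar cycloaddition of an azomethine imine to an alkene. The bonds to make are C5-C7 and N6-C1. Each joins one molecule to the other. Nothing is broken outright: C5-N9 drops to a single bond and C7-C1 drops to a single bond, and the atoms of each pair stay joined.

Now look at what sits at those atoms. The azomethine imine, `[CH2:5]=[N+:9](C)[N-:6]C(C)=O`, offers three reacting atoms in a row: C5, N9 and N6. C5 is a methylene end, doubly bonded to N9. N9 carries the formal positive charge and a methyl group. N6 carries the formal negative charge and an acetyl group, attached through its carbonyl carbon. N9 and N6 are joined by a single bond, and that link stays as drawn.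

The alkene, `[CH2:1]=[CH:7]NC(C)=O`, offers two reacting atoms, C7 and C1, joined by the double bond. C1 is a methylene end with two hydrogens. C7 carries one hydrogen and the nitrogen of an acetylamino group, and that nitrogen keeps its own hydrogen. The pairing of the ends is this: C5 goes to the substituted carbon C7, and N6 goes to the methylene end C1.

The product, `CC(=O)N[C@H:7]1[CH2:5][N:9](C)[N:6](C(C)=O)[CH2:1]1`, holds a new five-membered ring of C7, C5, N9, N6 and C1, and the formal charges are gone. C5 and C1 are now ring methylene groups, N9 bears its methyl group, N6 bears its acetyl group, and C7 is a stereocentre bearing the acetylamino group and one hydrogen.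

Both barriers are electronic energies in the gas phase, counted from the separated molecules, on geometries from B3LYP-D3(BJ)/def2-SVP. The barrier of this step: 7.9 kcal/mol at B3LYP-D3(BJ)/def2-SVP; 12.0 kcal/mol at B3LYP-D3(BJ)/def2-TZVP; the move, +4.1 kcal/mol. For that change the class's median is +4.2 kcal/mol over 95 steps computed alike; eight of ten lie between +3.5 kcal/mol and +5.0 kcal/mol; this step lies inside that span. A next step of this class computed alike: its barrier at B3LYP-D3(BJ)/def2-SVP plus the class's median, give or take 0.8 kcal/mol, is what to expect at B3LYP-D3(BJ)/def2-TZVP: it held in eight of ten or more of these steps. For this step the sum is 12.1 kcal/mol and the barrier at B3LYP-D3(BJ)/def2-TZVP 12.0 kcal/mol: 0.1 kcal/mol apart, within the allowance; taken as it is, the barrier at B3LYP-D3(BJ)/def2-SVP misses that at B3LYP-D3(BJ)/def2-TZVP by 4.1 kcal/mol; this step is one of the 95 steps counted.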